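A: Two aryl groups meet here, `[Pd+:6]([c:3]1sc(c2c1CC(CC2)(C)C)C(=O)NCc1c(OCC)cccc1)(<-[OH:4][B-:2]([c:1]1ccc(F)cc1)(O)O)<-[P:5](C(C)(C)C)(C)C(C)(C)C>>[Pd:6]([c:3]1c2CC(C)(C)CCc2c(s1)C(NCc1ccccc1OCC)=O)(<-[P:5](C)(C(C)(C)C)C(C)(C)C)(<-[OH:4][B:2](O)O)[c:1]1ccc(F)cc1`. A fluorophenyl ring sits on B2 through C1, and a thiophene ring, fused to a carbocycle bearing two methyl groups, sits on Pd6 through C3.
B: The step is a transmetalation from boron to palladium.
A: The thiophene also carries an amide, whose nitrogen holds a benzyl group with an ethoxy substituent. What else is on the metal?
B: O4, a hydroxyl on B2, gives both electrons to Pd6, and B2 holds two further hydroxyl groups. The phosphine is di-tert-butylmethylphosphine, bound through P5.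
A: Our figures all come from one place.
B: OrbMol v2 (a neural network potential) produced the energies and structures.
A: Which group moves?
B: The fluorophenyl ring. The bond Pd6-C1 is completed, and C1-B2 is lost.
A: What does the drawing leave open about the start?
B: At the start C1 is bound to B2 and already reaches the fourth site on Pd6. Pd6-O4 is 2.12 Å in the form it leaves and 2.16 Å at the transition state. The angle C1-Pd6-O4 is 70° in the form it leaves, 79° in the transition structure and 87° in the form it reaches.
A: And the arrangement at the top of the path?
B: At the transition state the four atoms on Pd6 pair off, C1 across from P5 and O4 across from C3.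
A: How far has the ring travelled there?
B: At the saddle point Pd6-C1 reads 2.15 Å; it is 2.33 Å in the form it leaves and 2.03 Å in the form it reaches. C1-B2 passes from 1.66 Å in the form it leaves to 1.98 Å in the transition state. The sum of the three oxygen-boron-oxygen angles at B2 moves from 329° through 341° in the transition structure to 360°.
A: Do the other ligands respond?
B: In the form it leaves Pd6-P5 is 2.29 Å, at the saddle point 2.33 Å, in the form it reaches 2.41 Å. Pd6-C3 is 1.97 Å at all three points.
A: Now the energies, and what stands behind them.
B: The potential aims to copy ωB97M-V in def2-TZVPD.
A: And our reference?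
B: Barriers start from the first minimum, in gas-phase electronic energy, except where stated.
A: The path crosses a saddle point 9.9 kcal/mol above the start in electronic energy and carries a free energy barrier of 8.5 kcal/mol at 298 K (Grimme's treatment of low modes).
B: The path began from a single initial conformer.
A: And the end?
B: The end lies 3.4 kcal/mol below the start in electronic energy. In free energy at 298 K, the end minus the start is -5.3 kcal/mol. The path also holds a barrier of 13.3 kcal/mol in electronic energy for the way back.
A: What lies outside this account?
B: This is a single step of the cycle, from a complex treated as already formed.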